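How high is the barrier of this step, and what does its transition state look like: `C/[CH:8]=[CH:6]\[CH:3]=[O:1].C1C[CH:7]=[CH:9]O1>>C[C@@H:8]1[CH:6]=[CH:3][O:1][C@@H:9]2OCC[C@H:7]12`?

The forecaster thought that the four atoms O1, C3, C6 and C8 would act as the four-atom component and that C7 and C9 would be the two-atom component.

The step drawn here, read from left to right, is a hetero-Diels-Alder reaction of a heterodiene with an alkene.

Partner A is `C/[CH:8]=[CH:6]\[CH:3]=[O:1]`, which bears O1, C3, C6 and C8, and partner B is `[CH:7]1=[CH:9]OCC1`, which bears C7 and C9.

Read the drawing with me before anything else. Two bonds form, C8-C7 and O1-C9. C6-C3 rises to a double bond, while C8-C6, C3-O1 and C7-C9 each drop to a single bond. The new ring of the product holds six atoms, and it shares an edge with the five-membered ring that partner B brings along. A methyl group sits on C8, and the ring oxygen of partner B is bonded to C9.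

Now follow the reasoning from those structures alone. The forecaster reasoned that electrons would flow from partner B toward partner A. The ring oxygen on C9 should push density onto C7, and that should make C7 the nucleophilic carbon reaching for C8. The forecaster expected C8-C7 to develop first and O1-C9 to lag, with positive character collecting on C9. The forecaster guessed a distance for C8-C7 typical of a partly formed carbon-carbon bond, and it guessed a considerably longer one for O1-C9. The forecaster concluded that the oxygen would only be starting to engage C9 at that point. The forecaster reasoned that the methyl group on C8 would raise the barrier slightly above that of partner A without it. For an uncatalysed step in the gas phase the forecaster expected a barrier counted from the complex of the two partners. The forecaster concluded that the transition state would be early because one bond would be so far from formed and the reaction should release energy.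

Now to the calculation, with two conventions to settle at the outset. The level is ωB97M-V/def2-TZVP//B3LYP-D3(BJ)/def2-SVP in the gas phase, the energies are given in electronic energy and a barrier is counted from the complex of the two partners, unless something else is named. The transition state computed for this step is the exo one. By bond order is meant the Wiberg bond order in the IAO basis, by charge the IAO charge, at B3LYP-D3(BJ)/def2-SVP.

The calculation locates a saddle point with a single imaginary frequency of 452i cm-1. Take the carbon-carbon bond. The path ends with C8-C7 at 1.55 Å at the product end of the path. The optimised saddle point has C8-C7 at 2.03 Å at the transition state. The forecast of 2.05 Å for C8-C7 is 0.02 Å longer than the calculated value and counts as a hit.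

For the carbon-oxygen bond the path ends with O1-C9 at 1.43 Å at the product end of the path, and the saddle point has O1-C9 at 2.40 Å at the transition state. The forecast of 2.50 Å for O1-C9 is 0.10 Å longer than the calculated value and counts as a hit.

How far have these two bonds come by bond order? The saddle point carries a C8-C7 bond order of 0.49 and an O1-C9 bond order of 0.18. C8-C7 has made 50% of its change in bond order, and O1-C9 has made 20% of its change in bond order. On average the two forming bonds stand at 35% of their change in bond order. The blind forecast that the transition state would be early holds: the saddle point is early. The path runs in one stage. As for the motion across the saddle point, C8-C7 makes up 86% of the stretching of the two forming bonds in the imaginary mode, and O1-C9 makes up 14% of the stretching of the two forming bonds in the imaginary mode.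

Next, look at the electrons. Partner B has given up 0.28 e of charge at the transition state, and partner A has taken up 0.28 e of charge at the transition state. Which pair of frontier orbitals lies closest in energy? The calculation places the HOMO of partner B at -5.8 eV at B3LYP-D3(BJ)/def2-SVP and the LUMO of partner A at -1.9 eV at B3LYP-D3(BJ)/def2-SVP. The gap from the HOMO of partner B to the LUMO of partner A at B3LYP-D3(BJ)/def2-SVP, 3.9 eV, is smaller than the gap from the HOMO of partner A to the LUMO of partner B at B3LYP-D3(BJ)/def2-SVP, 7.7 eV.

Then come the energies. Over the whole step the calculation has a reaction energy that comes to -24.8 kcal/mol in electronic energy between the minima at the two ends of the path at ωB97M-V/def2-TZVP//B3LYP-D3(BJ)/def2-SVP in the gas phase. What does it cost the partners to take up their geometry at the saddle point? The electronic distortion energy of partner A at B3LYP-D3(BJ)/def2-SVP in the gas phase, 22.9 kcal/mol, is larger than that of partner B, 9.6 kcal/mol. Set against that cost stands an electronic interaction energy of -16.6 kcal/mol between the two distorted partners at the transition state at B3LYP-D3(BJ)/def2-SVP in the gas phase.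

Last comes the height of the climb itself, which was your first question. With the saddle point and the minima on both sides kept as optimised at B3LYP-D3(BJ)/def2-SVP, the barrier in electronic energy above the complex of the two partners in the gas phase comes to 22.4 kcal/mol at B3LYP-D3(BJ)/def2-SVP, 24.7 kcal/mol at B3LYP/6-31G(d), 26.1 kcal/mol at M06-2X/def2-TZVP, 20.3 kcal/mol at PBE0-D3(BJ)/def2-SVP and 26.6 kcal/mol at ωB97M-V/def2-TZVP. The blind forecast of 23.0 kcal/mol for the barrier in electronic energy above the complex of the two partners at ωB97M-V/def2-TZVP//B3LYP-D3(BJ)/def2-SVP in the gas phase lies 3.6 kcal/mol under the calculated value.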